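Start with what the forecaster could see, and what it could not. It saw the reactant `C[CH:4]([C:8]#N)[C:3](N)=[O:7]` and the product `C/C=C(/N)OC#N`, the bonds that change, and the method that was going to be used. It saw no number at all.

What do the drawings tell you? The cyano group sits on C4, next to the amide carbon C3. In the product the same cyano carbon, C8, sits on the oxygen O7. So C4-C8 breaks and C8-O7 forms. C4-C3 rises to a double bond, and C3-O7 drops to a single bond. The four reacting atoms C4, C3, O7 and C8 form a ring of four atoms at the saddle point.

How did the forecaster go on from there? It reasoned that the cyano carbon could bond to both ends of the shift at once through its in-plane pi system. The forecaster judged that the migrating carbon would still be weakly bound at both ends within the four-membered ring, so it expected a costly climb. The forecaster thought the reactant should be the better-off side, because a strong amide carbonyl would be traded for an enol-type double bond and an oxygen-to-cyanide link that it judged to be the weaker one. From such an unfavourable step it expected a transition state that looks like the product. The forecaster pictured C4-C8 as already much stretched, and it expected C8-O7 to be the shorter of the two contacts.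

Now to the calculation, and to geometry before energy. The breaking bond starts from a C4-C8 distance of 1.46 Å at the reactant end of the path, and the optimised saddle point has a C4-C8 distance of 1.95 Å at the transition state. On this bond, the forecast of 2.08 Å for C4-C8 came out 0.13 Å too long, which counts as a hit. What about the new contact to oxygen? There you find a C8-O7 distance of 1.46 Å, on its way to a C8-O7 distance of 1.29 Å at the product end of the path. The blind forecast of 1.82 Å for C8-O7 at the transition state came out 0.36 Å too long.

How far have the two bonds come? A word on terms: by bond order is meant the Wiberg bond order in the IAO basis, by charge the IAO charge, at B3LYP-D3(BJ)/def2-SVP. By that measure C8-O7 stands at 69% of its change in bond order at the transition state, and C4-C8 stands at 57% of its change in bond order. Across the pair, the two forming and breaking bonds have made 63% of their change in bond order on average. As to where the saddle point lies on the path, the blind forecast that the transition state would be late holds: the saddle point is late.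

Before any energy you need the convention: the level is ωB97M-V/def2-TZVP//B3LYP-D3(BJ)/def2-SVP in the gas phase and the energies are given in electronic energy, unless something else is named; a barrier is counted from the minimum at the reactant end of the path. From one end of the path to the other the calculation finds a reaction energy of 46.2 kcal/mol in electronic energy between the minima at the two ends of the path at ωB97M-V/def2-TZVP//B3LYP-D3(BJ)/def2-SVP in the gas phase. And how high is the climb? The saddle point stands for a barrier of 88.7 kcal/mol in electronic energy above the minimum at the reactant end of the path at ωB97M-V/def2-TZVP//B3LYP-D3(BJ)/def2-SVP in the gas phase. Against that figure, the blind forecast of 49.0 kcal/mol for the barrier in electronic energy above the minimum at the reactant end of the path at ωB97M-V/def2-TZVP//B3LYP-D3(BJ)/def2-SVP in the gas phase came out 39.7 kcal/mol too low.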